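Consider `[C-:7]#[O+:2].C=[CH:1]/[C:6](C)=N\O>>C=[CH:1][C:7](=[O:2])/[C:6](C)=N\O`, the first reaction, beside `C/[CH:12]=[C:9](/N)N[C:10](=O)[OH:11]>>C[C@@H:12]([OH:11])[C@:9]1(N)N[C:10]1=O`, the second reaction. Which stands higher, the barrier for carbon monoxide entering a carbon-carbon bond of a vinyl oxime or the barrier for a carbamic acid that moves its hydroxyl group onto a carbon of its double bond and ends in a three-membered ring, and how far apart do the two stand in electronic energy and in free energy?

The first reaction starts from two molecules. One is carbon monoxide, `[C-:7]#[O+:2]`, with a triple bond between C7 and O2 and formal charges on both atoms, negative on C7 and positive on O2. The other is the vinyl oxime `C=[CH:1]/[C:6](C)=N\O`. Its vinyl carbon C1 is joined directly to C6. C6 also bears a methyl group and is doubly bonded to the nitrogen of the oxime, whose oxygen carries a hydrogen. The product, `C=[CH:1][C:7](=[O:2])/[C:6](C)=N\O`, has C7 between those two carbons. C6-C1 breaks, C7-C6 forms and C7-C1 forms. C7-O2, a triple bond in carbon monoxide, drops to a double bond. C7 is now the carbonyl carbon of a ketone. That ketone is what was absent at the start, and it stands between the vinyl group and the oxime carbon. The vinyl double bond, the methyl group and the oxime group are drawn unchanged, and every atom of the two molecules ends in the one product. At the saddle point three of the four labelled atoms, C1, C6 and C7, form a ring, and C7-O2 lies outside it.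

The second reaction starts from one molecule, `C/[CH:12]=[C:9](/N)N[C:10](=O)[OH:11]`. Its carbon-carbon double bond runs between C12, which bears a methyl group, and C9, which bears an amino group and the nitrogen of the carbamic acid. That nitrogen is joined to C10, the carbon of the acid group, which holds a carbonyl oxygen and the hydroxyl oxygen O11. In the product, `C[C@@H:12]([OH:11])[C@:9]1(N)N[C:10]1=O`, O11 is bonded to C12 and C10 is bonded to C9. C10-O11 breaks, C12-O11 forms and C10-C9 forms. C9-C12 drops to a single bond. The new bond C10-C9 closes a ring of three atoms: C9, the former carbamic nitrogen and C10, which keeps its carbonyl oxygen. That ring, a cyclic amide, is what was absent at the start. C9 carries the amino group and a side chain in which C12 holds the methyl group and the hydroxyl group. Two stereocentres are drawn in the product, at C9 and C12. At the saddle point the reacting atoms C9, C10, O11 and C12 form a ring of four atoms.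

Read side by side, the two drawings share a tally: two bonds form, one bond breaks, and one further bond is drawn with a reduced order. Each reaction also ends in one molecule, and every bond to nitrogen stays as drawn in both. They part in much else. The first product is an open chain with a new carbonyl group, and the second product holds a ring. In the first reaction a carbon from outside enters the skeleton. In the second reaction the skeleton gains a bond between atoms it already holds, and an oxygen changes its carbon partner. The first reaction keeps its vinyl and oxime double bonds, and the second reaction gives up its carbon-carbon double bond.

Counting what goes in, two molecules go into the first reaction, one into the second reaction; in neither is a hydrogen among the atoms whose bonds form or break.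

The level is ωB97M-V/def2-TZVP on geometries from B3LYP-D3(BJ)/def2-SVP in the gas phase throughout; the first reaction's barriers are counted from the separated molecules, the second's from the minimum at the reactant end of the path. Temperature 298.15 K; zero-point and thermal terms from a frequency calculation at B3LYP-D3(BJ)/def2-SVP.

The first reaction's barrier in kcal/mol: electronic energy 80.3; with zero-point energy 79.9; enthalpy 79.2; free energy (harmonic, 1 atm) 90.0; free energy (low modes after Grimme, 1 M) 88.2. The barrier of the second reaction, kind by kind, in kcal/mol: 95.2 (electronic energy), 92.7 (with zero-point energy), 92.3 (enthalpy), 93.7 (free energy, harmonic, 1 atm), 93.5 (free energy, low modes after Grimme, 1 M).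

From 1 atm to 1 M: the first reaction's free-energy barrier, in which two molecules become one saddle point, falls by 1.9 kcal/mol at 298.15 K (RT ln 24.46); the second reaction's, in which one species goes in, stays as it is. The low modes' treatment after Grimme moves the first reaction's barrier by about 0.0 and the second's by about -0.2 kcal/mol in the last step, apart from the standard state.

For the insertion of carbon monoxide and the migration of the hydroxyl group, set side by side, in electronic energy the second reaction's barrier is the higher by 14.9 kcal/mol, in free energy (low modes after Grimme, 1 M) by 5.3 kcal/mol: the gap has shrunk by 9.6 kcal/mol. The vinyl oxime takes up a whole molecule of carbon monoxide, whereas the carbamic acid rearranges atoms it already holds. Counted as the first reaction's barrier less the second's, the gap goes from -14.9 kcal/mol in electronic energy to -5.3 kcal/mol in free energy (low modes after Grimme, 1 M); of this change by +9.6 kcal/mol, zero-point energy gives +2.1, the step to enthalpy -0.3, the step to free energy +9.4 and the last step -1.6 kcal/mol. The largest of the four parts is that of the step to free energy; what the step to free energy gives, the last step takes back in part.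

With two molecules entering the one drawing and one molecule the other, going from enthalpy to free energy (harmonic, 1 atm) moves the first reaction's barrier by +10.8 and the second reaction's by +1.4 kcal/mol: the first reaction's step is the higher by 9.4 kcal/mol. Carbon monoxide and the vinyl oxime are one structure at the saddle point of the first reaction. The first reaction's step from enthalpy to free energy (harmonic, 1 atm), +10.8 kcal/mol, by its parts: +10.5 from translation, +2.9 from rotation, -2.6 kcal/mol from vibrations. The carbamic acid is one molecule at the start and still one structure at its saddle point. The second reaction: translation 0.0, rotation +0.2, vibrations +1.2 kcal/mol: together the step of +1.4 kcal/mol from enthalpy to free energy (harmonic, 1 atm). Taking the two molecules of the first drawing beside the one molecule of the second, translation and rotation, the motion of whole molecules, move the first reaction's barrier by +13.4 and the second reaction's by +0.2 kcal/mol: in the first reaction the vibrations give back a part of what the lost motion costs. For the vinyl oxime with carbon monoxide and the lone carbamic acid, the step from enthalpy to free energy is the higher for the reaction from two molecules, as in 100 of 100 pairs of this kind. Two molecules that move and turn freely become one structure at the saddle point; motions of whole molecules become vibrations, entropy is lost, and at 298.15 K that loss raises the free-energy barrier.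

Turning to the acid that ends in a three-membered ring and the oxime that takes up carbon monoxide, with zero-point energy the second reaction's barrier changes by -2.5 and the first reaction's by -0.4 kcal/mol: the lower step, by 2.1 kcal/mol, is the second reaction's.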